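Let us put `C[C:7](C)=[CH:8]/[N:3]=[C:2](/N)[CH3:6]` on the board and read it slowly. C7 is an alkene carbon that carries two methyl groups, and it is double-bonded to C8, which bears one hydrogen. C8 is joined by a single bond to N3, and N3 is double-bonded to C2. On C2 sit an amino group and the methyl carbon C6. So we have a chain of four atoms, C7, C8, N3, C2, with a methyl group at one end that is about to leave for the other end.

Now the product, `C[C:7](C)(/[CH:8]=[N:3]\[C-:2]=[NH2+])[CH3:6]`. C6-C2 breaks and C6-C7 forms. C7 ends up with four carbon neighbours: three methyl groups and C8. C7-C8 and N3-C2 drop to single bonds, and C8-N3 and, as drawn, the bond from C2 to the amino nitrogen rise to double bonds. C2 keeps N3 and the nitrogen of the former amino group as its only neighbours; as drawn it carries a formal negative charge, and that nitrogen a formal positive one. A whole methyl group travels across the chain, in the same step as the double bonds move along.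

The saddle point and the minima on both sides of it are optimised at B3LYP-D3(BJ)/def2-SVP, and every other level we look at is a single point on those geometries. Before any energy goes on the board, our convention: unless something else is named, an energy here is an electronic energy at B3LYP-D3(BJ)/def2-SVP in the gas phase, and a barrier is counted from the minimum at the reactant end of the path.

What do we want to know? How high is the barrier for moving a methyl group in this way? And how does the number differ when we keep the structures and exchange the level?

We take the differences before the barriers, one level after another. Here set against B3LYP-D3(BJ)/def2-SVP, B3LYP/def2-SVP//B3LYP-D3(BJ)/def2-SVP raises the barrier, counted from the minimum at the reactant end of the path, by 2.0 kcal/mol, both in electronic energy in the gas phase. For the next level on our list, set against B3LYP-D3(BJ)/def2-SVP, M06-2X/def2-TZVP//B3LYP-D3(BJ)/def2-SVP raises the barrier, counted from the minimum at the reactant end of the path, by 5.4 kcal/mol, both in electronic energy in the gas phase. For the last level on our list, set against B3LYP-D3(BJ)/def2-SVP, ωB97M-V/def2-TZVP//B3LYP-D3(BJ)/def2-SVP raises the barrier, counted from the minimum at the reactant end of the path, by 4.7 kcal/mol, both in electronic energy in the gas phase.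

Now the barriers themselves, in the same order of levels. For our methyl transfer from C2 to C7, the barrier in electronic energy above the minimum at the reactant end of the path in the gas phase, always with the saddle point and the minima on both sides as optimised at B3LYP-D3(BJ)/def2-SVP, comes to 82.3 kcal/mol at B3LYP-D3(BJ)/def2-SVP, 84.2 kcal/mol at B3LYP/def2-SVP, 87.7 kcal/mol at M06-2X/def2-TZVP and 87.0 kcal/mol at ωB97M-V/def2-TZVP.

That leaves the two ends of the path. How does the product minimum, with its formal charges, stand against the reactant minimum? At the geometry's own level we find a reaction energy of 28.3 kcal/mol in electronic energy between the minima at the two ends of the path at B3LYP-D3(BJ)/def2-SVP in the gas phase. The single points of the next level give a reaction energy of 28.6 kcal/mol in electronic energy between the minima at the two ends of the path at B3LYP/def2-SVP//B3LYP-D3(BJ)/def2-SVP in the gas phase. Then comes a reaction energy of 30.7 kcal/mol in electronic energy between the minima at the two ends of the path at M06-2X/def2-TZVP//B3LYP-D3(BJ)/def2-SVP in the gas phase. We close the column with a reaction energy of 30.3 kcal/mol in electronic energy between the minima at the two ends of the path at ωB97M-V/def2-TZVP//B3LYP-D3(BJ)/def2-SVP in the gas phase.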